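The ring in which the bonds change has six atoms, and the reaction as drawn names them: `C[C:3](=[CH2:4])[C:8](F)=[CH2:1].C/[N:6]=[CH:5]/C1OCCO1>>C[C:3]1=[C:8](F)[CH2:1][N:6](C)[C@@H:5](C2OCCO2)[CH2:4]1`. As drawn, from left to right, this step is a hetero-Diels-Alder reaction of a diene with a heterodienophile. The diene `[CH2:4]=[C:3](C)[C:8](=[CH2:1])F` supplies the chain C1, C8, C3 and C4; fluorine stands on C8 and a methyl group on C3. The heterodienophile `C/[N:6]=[CH:5]/C1OCCO1` supplies C5 and N6; a methyl group stands on N6, and C5 carries a five-membered ring with two oxygen atoms. Two bonds form, C4-C5 and C1-N6, and they close the ring of the product `C[C:3]1=[C:8](F)[CH2:1][N:6](C)[C@@H:5](C2OCCO2)[CH2:4]1`. In the drawn product, C3-C8 rises to a double bond. C4-C3 drops to a single bond, C8-C1 drops to a single bond and C5-N6 drops to a single bond. The saddle point between the two ends of this path is the endo one.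

Three questions are open about that saddle point. How high does it stand? From which starting point is the height counted? How far does the number move when the level of theory or the surrounding medium changes?

In what comes next, energies are given in electronic energy at ωB97M-V/def2-TZVP//B3LYP-D3(BJ)/def2-SVP in the gas phase and a barrier is counted from the separated molecules, unless something else is named. The calculation assigns the endo saddle point a 26.4 kcal/mol barrier in electronic energy above the separated molecules at ωB97M-V/def2-TZVP//B3LYP-D3(BJ)/def2-SVP in the gas phase.

The separated molecules are one starting point. The minimum at the reactant end of the path is another, the complex of the two partners, and from there the same saddle point carries a 27.1 kcal/mol barrier in electronic energy above the complex of the two partners at ωB97M-V/def2-TZVP//B3LYP-D3(BJ)/def2-SVP in the gas phase. How far apart do the two starting points lie at the level that produced the geometries? Counted from the complex of the two partners the barrier in electronic energy at B3LYP-D3(BJ)/def2-SVP in the gas phase is 3.9 kcal/mol higher than counted from the separated molecules. Keep basis-set superposition in mind: with a double-zeta basis, partners that sit close use each other's basis functions, so the complex and the saddle point both come out a few kcal/mol too low relative to the separated molecules.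

Now the geometries stay fixed and the level of theory alone changes. What does each level make of the one saddle point? Keeping the structures of the saddle point and of the minima on both sides as B3LYP-D3(BJ)/def2-SVP gave them, the barrier in electronic energy above the separated molecules in the gas phase is 17.5 kcal/mol at B3LYP-D3(BJ)/def2-SVP, 18.2 kcal/mol at B3LYP-D3(BJ)/6-31G(d), 25.7 kcal/mol at M06-2X/def2-TZVP, 25.3 kcal/mol at ωB97X-D/6-311+G(d,p) and 26.4 kcal/mol at ωB97M-V/def2-TZVP. Each shift is taken against the level that produced the geometries. The first comparison keeps the functional and changes the basis set: in electronic energy in the gas phase, the change from B3LYP-D3(BJ)/def2-SVP to B3LYP-D3(BJ)/6-31G(d)//B3LYP-D3(BJ)/def2-SVP moves the barrier, counted from the separated molecules, by 0.7 kcal/mol: the two values count as about the same. Two further levels change functional and basis set at once. For the first of them, in electronic energy in the gas phase, the change from B3LYP-D3(BJ)/def2-SVP to M06-2X/def2-TZVP//B3LYP-D3(BJ)/def2-SVP raises the barrier, counted from the separated molecules, by 8.2 kcal/mol. For the second, in electronic energy in the gas phase, the change from B3LYP-D3(BJ)/def2-SVP to ωB97X-D/6-311+G(d,p)//B3LYP-D3(BJ)/def2-SVP raises the barrier, counted from the separated molecules, by 7.8 kcal/mol.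

Last comes the medium. What does a surrounding continuum do to the count from the separated molecules? Two continuum models stand for each of two solvents. Going from the gas phase to a conductor-like polarizable continuum model of acetonitrile at B3LYP-D3(BJ)/def2-SVP, in electronic energy, raises the barrier, counted from the separated molecules, by 2.1 kcal/mol, and going from the gas phase to the SMD (solvation model based on density) continuum model of acetonitrile at B3LYP-D3(BJ)/def2-SVP, in electronic energy, raises the barrier, counted from the separated molecules, by 1.1 kcal/mol. For the second solvent, going from the gas phase to a conductor-like polarizable continuum model of toluene at B3LYP-D3(BJ)/def2-SVP, in electronic energy, raises the barrier, counted from the separated molecules, by 1.2 kcal/mol, and going from the gas phase to the SMD (solvation model based on density) continuum model of toluene at B3LYP-D3(BJ)/def2-SVP, in electronic energy, moves the barrier, counted from the separated molecules, by 0.6 kcal/mol: the two values count as about the same.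

Where does the step lead? The step ends with a reaction energy of -31.7 kcal/mol in electronic energy between the minima at the two ends of the path at ωB97M-V/def2-TZVP//B3LYP-D3(BJ)/def2-SVP in the gas phase. It also shows a reaction energy of -31.7 kcal/mol in electronic energy between the minima at the two ends of the path at B3LYP-D3(BJ)/def2-SVP in the gas phase.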